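Two oxygen groups on a ring ketone are compared here, phenoxy in `O=[C:7]1[CH:4]=[CH:9][C@H:8]1Oc1ccccc1` and trimethylsiloxy in `C[Si](C)(C)O[C@@H:8]1[CH:9]=[CH:4][C:7]1=O`, and each ring holds four carbons. C8 bears one hydrogen and the oxygen group, C7 bears the carbonyl oxygen, and C4 and C9 each bear one hydrogen and share the ring double bond. With labels on the reacting atoms, the phenoxy member is drawn as `O=[C:7]1[CH:4]=[CH:9][C@H:8]1Oc1ccccc1>>O=[C:7]=[CH:4]/[CH:9]=[CH:8]\Oc1ccccc1` and the trimethylsiloxy member as `C[Si](C)(C)O[C@@H:8]1[CH:9]=[CH:4][C:7]1=O>>C[Si](C)(C)O/[CH:8]=[CH:9]\[CH:4]=[C:7]=O`. In both, C7-C8 breaks. C7-C4 and C9-C8 each rise to a double bond and C4-C9 drops to a single bond, leaving C7 as the central carbon of a ketene.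

The one change lies in the group bound to the oxygen on C8: a phenyl ring in one member, a trimethylsilyl group in the other. C8 is an atom that loses a bond, and the oxygen sits directly on it; the phenyl ring or the silicon is attached through that oxygen, and neither touches C8 itself.

The forecaster reasoned that the oxygen on C8 would rotate inward in both members, toward the forming ketene. It argued that this sense of rotation should carry a penalty, and that the penalty should grow with the donor strength of the oxygen. The forecaster thought that the phenyl ring would draw off part of the oxygen lone pair, and it expected the trimethylsilyl group to leave more of that pair available to C8. It also expected the trimethylsilyl group to sweep toward C4 and C7 on the inward path, while the flat phenyl ring should slip past edge-on. The forecaster concluded that the phenoxy member would have the lower barrier, and it also guessed the size of the gap.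

The level is ωB97M-V/def2-TZVP//B3LYP-D3(BJ)/def2-SVP in the gas phase and the energies are given in electronic energy, unless something else is named; a barrier is counted from the reactant at its lowest located minimum. As to the direction of the effect, the blind forecast that the phenoxy member would have the lower barrier holds: the barrier in electronic energy above the reactant at its lowest located minimum at ωB97M-V/def2-TZVP//B3LYP-D3(BJ)/def2-SVP in the gas phase for the trimethylsiloxy member, 37.8 kcal/mol, is higher than that for the phenoxy member, 35.9 kcal/mol. In the calculation, the barrier in electronic energy above the reactant at its lowest located minimum at ωB97M-V/def2-TZVP//B3LYP-D3(BJ)/def2-SVP in the gas phase of the phenoxy member lies 1.9 kcal/mol below that of the trimethylsiloxy member. For the size of the separation, the blind forecast of 2.0 kcal/mol for the gap by which the phenoxy member would lie below the other, both barriers taken in electronic energy above the reactant at its lowest located minimum at ωB97M-V/def2-TZVP//B3LYP-D3(BJ)/def2-SVP in the gas phase, came out 0.1 kcal/mol too large, which counts as a hit.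

Now the transition states themselves. For what follows, by bond order is meant the Wiberg bond order in the IAO basis, by charge the IAO charge, at B3LYP-D3(BJ)/def2-SVP. How far has the breaking bond come in each member, and what charge does the carbonyl carbon carry? The two members are about the same in the share of its change in bond order that C7-C8 has made and the charge on C7, all at the transition state. Along the path, the transition state is central in both members. Attention then passes to the carbon that holds the oxygen, where the charge on C8 at the transition state of the trimethylsiloxy member, 0.00 e, is more positive than that at the transition state of the phenoxy member, -0.04 e. As for where the step ends, the reaction energy in electronic energy between the separate, relaxed molecules of the two sides at ωB97M-V/def2-TZVP//B3LYP-D3(BJ)/def2-SVP in the gas phase for the trimethylsiloxy member, -7.2 kcal/mol, and that for the phenoxy member, -6.3 kcal/mol, are about the same. The last comparison stays with the barriers: the barrier in electronic energy above the reactant at its lowest located minimum at B3LYP-D3(BJ)/def2-SVP in the gas phase for the trimethylsiloxy member, 34.1 kcal/mol, is higher than that for the phenoxy member, 32.2 kcal/mol.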